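`C[C:7](Br)=[CH2:1].FC(F)(F)[C:5](=[O:3])[O:10][OH:8]`

In the alkene, C7 carries a bromine atom and a methyl group, and the other alkene carbon, C1, is a methylene end. In the peracid, C5 carries the trifluoromethyl group and the carbonyl oxygen O3. C5 is also bonded to O10, which is bonded to O8, and O8 bears H8. The step is drawn as `C[C:7](Br)=[CH2:1].FC(F)(F)[C:5](=[O:3])[O:10][OH:8]>>C[C@@:7]1(Br)[CH2:1][O:8]1.FC(F)(F)[C:5]([OH:3])=[O:10]`. As drawn, from left to right, this step is an epoxidation of an alkene by a peracid (the Prilezhaev reaction). In the same step, C1-O8 and C7-O8 form, O8-O10 and O8-H8 break, and H8-O3 forms. C1-C7 and C5-O3 each drop to a single bond, and O10-C5 rises to a double bond.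

The forecaster reasoned that the trifluoromethyl group should make O8 a much better electrophile and should stabilise the leaving carboxylate fragment. The forecaster reasoned that the bromine on C7 should weaken the nucleophilicity of the double bond and that the methyl group should only partly compensate. The forecaster judged that the activated oxidant and the deactivated alkene should pull the barrier in opposite directions. The forecaster reasoned that trading a weak oxygen-oxygen bond and a carbon-carbon pi bond for two strong carbon-oxygen sigma bonds should leave the step strongly exothermic. The bromine on the ring carbon was thought to make no great difference to that.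

What number stands for the barrier? Unless something else is named, an energy here is an electronic energy at ωB97M-V/def2-TZVP on geometries from B3LYP-D3(BJ)/def2-SVP in the gas phase, and a barrier is counted from the separated molecules. For this saddle point the calculation arrives at a 20.3 kcal/mol barrier in electronic energy above the separated molecules at ωB97M-V/def2-TZVP//B3LYP-D3(BJ)/def2-SVP in the gas phase. The blind forecast of 15.0 kcal/mol for the barrier in electronic energy above the separated molecules at ωB97M-V/def2-TZVP//B3LYP-D3(BJ)/def2-SVP in the gas phase was 5.3 kcal/mol too low.

How much of that number belongs to the level of theory? The barrier in electronic energy above the separated molecules in the gas phase, always with the saddle point and the minima on both sides as optimised at B3LYP-D3(BJ)/def2-SVP, comes to 9.2 kcal/mol at B3LYP-D3(BJ)/def2-SVP, 11.9 kcal/mol at B3LYP/6-31G(d), 22.5 kcal/mol at M06-2X/6-31G(d), 19.9 kcal/mol at ωB97X-D/def2-TZVP and 20.3 kcal/mol at ωB97M-V/def2-TZVP. Taken one at a time, going from B3LYP-D3(BJ)/def2-SVP to B3LYP/6-31G(d)//B3LYP-D3(BJ)/def2-SVP, in electronic energy in the gas phase, raises the barrier, counted from the separated molecules, by 2.7 kcal/mol. Likewise, going from B3LYP-D3(BJ)/def2-SVP to M06-2X/6-31G(d)//B3LYP-D3(BJ)/def2-SVP, in electronic energy in the gas phase, raises the barrier, counted from the separated molecules, by 13.3 kcal/mol. In the third comparison, going from B3LYP-D3(BJ)/def2-SVP to ωB97X-D/def2-TZVP//B3LYP-D3(BJ)/def2-SVP, in electronic energy in the gas phase, raises the barrier, counted from the separated molecules, by 10.7 kcal/mol.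

It remains to say where the step leads. The path ends with a -59.3 kcal/mol reaction energy in electronic energy between the minima at the two ends of the path at ωB97M-V/def2-TZVP//B3LYP-D3(BJ)/def2-SVP in the gas phase. The same path carries a -59.8 kcal/mol reaction energy in electronic energy between the minima at the two ends of the path at B3LYP-D3(BJ)/def2-SVP in the gas phase. The separate molecules show a -53.3 kcal/mol reaction energy in electronic energy between the separate, relaxed molecules of the two sides at ωB97M-V/def2-TZVP//B3LYP-D3(BJ)/def2-SVP in the gas phase. The blind forecast of -52.0 kcal/mol for the reaction energy in electronic energy between the separate, relaxed molecules of the two sides at ωB97M-V/def2-TZVP//B3LYP-D3(BJ)/def2-SVP in the gas phase was 1.3 kcal/mol too high, which counts as a hit.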